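`N#Cc1ccc([CH2:4][CH2:3][O:6][CH:7]=[O:2])cc1`

The ring of atoms in which the bonds change has six members at the saddle point, H4, C4, C3, O6, C7 and O2, and it belongs to the step `N#Cc1ccc([CH2:4][CH2:3][O:6][CH:7]=[O:2])cc1>>N#Cc1ccc([CH:4]=[CH2:3])cc1.[O:6]=[CH:7][OH:2]`. The step drawn here, read from left to right, is an ester pyrolysis (syn elimination of an acid from a carboxylic or carbonic ester).

The molecule on the left, `N#Cc1ccc([CH2:4][CH2:3][O:6][CH:7]=[O:2])cc1`, is a formate ester. A benzene ring carries a cyano group and, para to it, a two-carbon chain. The chain starts at C4, the benzylic methylene carbon, and ends at C3, a methylene carbon that carries the ester oxygen O6. O6 is joined to C7, the formyl carbon, and C7 bears the carbonyl oxygen O2 and one hydrogen. No atom in this molecule carries a formal charge. Two molecules stand on the right: `C=Cc1ccc(C#N)cc1`, a styrene with the cyano group para to the vinyl group, and `O=CO`, formic acid.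

One bond forms and two break. H4 leaves C4 and lands on the carbonyl oxygen O2, so H4-O2 forms and H4-C4 breaks. C3-O6 breaks as well, and this parts the chain from the ester group. Three further bonds change their order. C4-C3 rises to a double bond, and these two carbons become the vinyl group of the product. O6-C7 rises to a double bond. C7-O2 drops to a single bond, and O2 ends as the hydroxyl oxygen of formic acid, carrying the former H4. The two oxygens thus swap roles: O2 begins as the carbonyl oxygen and becomes the hydroxyl oxygen, while O6 begins as the ester oxygen and becomes the carbonyl oxygen.

The groups on the reacting atoms can be read off the drawing. C4 carries the benzene ring, H4 and one further hydrogen. C3 carries two hydrogens and O6. C7 carries one hydrogen and no carbon substituent. The cyanophenyl group on C4 is thus the one substituent on the two carbons of the vinyl group in the product. The cyano group stays untouched in this step, and it stands para to C4 on both sides of the reaction.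

A bond's progress is the share made of its change in Wiberg bond order from end to end of the path; the energies, electronic, in the gas phase, at B3LYP-D3(BJ)/def2-SVP, count from the minimum at the reactant end of the path. This step's barrier is 44.0 kcal/mol and its reaction energy +8.2 kcal/mol. At the saddle point H4-O2 measures 1.24 Å (bond order 0.42), H4-C4 measures 1.39 Å (bond order 0.39) and C3-O6 measures 1.88 Å (bond order 0.46). On the mean the three forming and breaking bonds have come 54% of their way at the saddle point; the 68 steps of its class computed alike show a median of 53%, eight of ten between 50% and 55%: this step lies at the upper edge of that span, within a point of its end. Of these steps the half with a reaction energy of +9.2 kcal/mol or under has its saddle points at a median of 52%, the other half at 54%: 2 points apart, the less uphill half the less far along, but step by step the tie is weak (a correlation of +0.36 between reaction energy and progress; under +0.50): in this class the two halves do not part clearly; this step is of the less uphill half. Three classes, computed alike and ordered by their median reaction energies, each with that median and, behind it, the median of how far the bonds have come at its saddle points: 68 steps of the kind a diimide reduction of an alkyne: -89.5 kcal/mol, 15%; 148 steps of the kind a transfer of two hydrogens from an amine borane to a carbonyl group: -16.1 kcal/mol, 38%; this step's own class, 68 steps: +9.2 kcal/mol, 53%. Within 3 points of the median of this step's class: there lie eight of ten or more of its steps, and so much a next step of the class has to allow for.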